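The dienophile `O=C/[CH:1]=[CH:9]/Cl` carries an aldehyde group on C1 and a chlorine atom on C9, and the two groups stand trans across the C1-C9 double bond. Each carbon of that double bond thus bears one hydrogen and one substituent. The diene `C1[CH:3]=[CH:2][CH:4]=[CH:7]1` is a five-membered ring: C3 and C7, the two ends of the diene, are joined through a methylene carbon, and C2 and C4 lie between them. Two new bonds must form, C3-C1 and C7-C9. C3-C1 joins the diene to the carbon that bears the aldehyde group, and C7-C9 joins it to the carbon that bears chlorine. C3-C2, C4-C7 and C1-C9 each drop to a single bond, and C2-C4 rises to a double bond. The methylene carbon takes no part in these changes, and in the product it bridges C3 and C7.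

The bonds that change are the same on both rival paths, which go by the names exo and endo. The exo path leads to `O=C[C@@H:1]1[C@@H:9](Cl)[C@H:7]2[CH:4]=[CH:2][C@@H:3]1C2`, and the endo path leads to `O=C[C@@H:1]1[C@@H:9](Cl)[C@@H:7]2[CH:4]=[CH:2][C@H:3]1C2`. On each path the reacting atoms C1, C3, C2, C4, C7 and C9 form a ring of six atoms at the transition state, and in both transition states the aldehyde carbonyl group is s-cis to the C1-C9 double bond.

The forecaster assumed that the names exo and endo referred to the aldehyde group. The forecaster argued that the trans dienophile could not place both groups endo. On the endo path the carbonyl carbon should overlap with C2 and C4. Electrostatic and dispersion contact between the carbonyl and the diene should add to this. On the exo path the aldehyde would lose that overlap, and the chlorine would give only weak contact with the diene. The forecaster thought that the aldehyde was a flat, small group. The forecaster judged that chlorine would have no comparable orbital to offer. The forecaster expected that the endo path would have the lower barrier and that the gap would be that of a single such interaction, partly offset by the chlorine.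

What follows is electronic energy at ωB97M-V/def2-TZVP on geometries from B3LYP-D3(BJ)/def2-SVP in the gas phase wherever nothing else is named, with each barrier counted from the separated molecules. As for the two barriers, the blind forecast that the endo path would have the lower barrier holds: the barrier in electronic energy above the separated molecules at ωB97M-V/def2-TZVP//B3LYP-D3(BJ)/def2-SVP in the gas phase on the endo path, 13.2 kcal/mol, is lower than that on the exo path, 14.3 kcal/mol. The blind forecast of 1.5 kcal/mol for the gap by which the endo path would lie below the other, both barriers taken in electronic energy above the separated molecules at ωB97M-V/def2-TZVP//B3LYP-D3(BJ)/def2-SVP in the gas phase, came out 0.4 kcal/mol too large, which counts as a hit.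

Each path can now be followed to its transition state, beginning with the two new bonds. By bond order is meant the Wiberg bond order in the IAO basis, at B3LYP-D3(BJ)/def2-SVP. On the exo path the optimised structure has lengths of 2.45 Å for C3-C1 and 2.09 Å for C7-C9 at the exo transition state. C3-C1 stands at 28% of its change in bond order, and C7-C9 stands at 46% of its change in bond order. The endo path has lengths of 2.61 Å for C3-C1 and 2.00 Å for C7-C9 at the endo transition state. C3-C1 stands at 22% of its change in bond order, and C7-C9 stands at 51% of its change in bond order.

Both geometries now stand beside both barriers. The endo path is favoured over the exo path, of the paths computed: the barrier in electronic energy above the separated molecules at ωB97M-V/def2-TZVP//B3LYP-D3(BJ)/def2-SVP in the gas phase of the exo path lies 1.1 kcal/mol above that of the endo path.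

The two transition states can be laid side by side, one bond at a time. C3-C1 at the endo transition state, 2.61 Å, is longer than that bond at the exo transition state, 2.45 Å, while C7-C9 at the exo transition state, 2.09 Å, is longer than that bond at the endo transition state, 2.00 Å. In terms of bond order, the share of its change in bond order that C3-C1 has made at the endo transition state, 22%, is smaller than that at the exo transition state, 28%. Within each transition state the two new bonds can also be set against each other. C7-C9 is further along than C3-C1 at the exo transition state, and at the endo transition state, C3-C1 is less advanced than C7-C9. Along the reaction coordinate, the transition state is early in both paths.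

For comparison, the barrier in electronic energy above the separated molecules at B3LYP-D3(BJ)/def2-SVP in the gas phase on the endo path, 7.0 kcal/mol, and that on the exo path, 7.9 kcal/mol, are about the same. For the products themselves, the reaction energy in electronic energy between the separate, relaxed molecules of the two sides at ωB97M-V/def2-TZVP//B3LYP-D3(BJ)/def2-SVP in the gas phase on the endo path, -30.4 kcal/mol, and that on the exo path, -30.4 kcal/mol, are about the same.

Does the C3-C1 distance at the transition state go along with the barrier in this pair?

In this pair the lower barrier in electronic energy above the separated molecules at ωB97M-V/def2-TZVP//B3LYP-D3(BJ)/def2-SVP in the gas phase goes with the longer C3-C1 distance at the transition state.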